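Start with the groups at the reacting atoms, and keep the drawing in front of you: `CC(=O)OCC[CH2:6][C:1](=O)[CH:7]=[N+:4]=[N-:2]>>CC(=O)OCC[CH2:6][CH:7]=[C:1]=O.[N:4]#[N:2]`.

The step drawn here, read from left to right, is a Wolff rearrangement.

What do you see on the left? One molecule, a diazo ketone. C1 is its ketone carbon, and it stands between C6 and C7. C7 carries one hydrogen and the diazo group, with a formal plus charge on N4 and a formal minus charge on N2. C6 is a methylene carbon, one end of a three-carbon chain whose other end holds the oxygen of an acetate ester.

And on the right? Two molecules: a ketene that holds the whole carbon chain and the ester, and dinitrogen, built from N4 and N2, with no formal charge on either atom.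

Which bond is new? C6-C7 forms, and C6 is now attached to C7. Which bonds are gone? C6-C1 breaks, and C7-N4 breaks, the one bond that tied N4 and N2 to the carbon skeleton. And between atoms that stay bonded? C1-C7 rises to a double bond, and N4-N2, drawn double on the left, is a triple bond on the right.

Everything here is at B3LYP-D3(BJ)/def2-SVP in the gas phase, the geometries and harmonic frequencies too; the two reaction energies told here are taken between the separate, relaxed molecules of the two sides, as the product side's energy less the reactant side's; in this class one molecule becomes two. A correction of -2.9 kcal/mol leads from this step's reaction energy of -21.0 kcal/mol in electronic energy to -23.9 kcal/mol with zero-point energy. Zero-point energy is what vibrations hold even at absolute zero; two molecules made from one have fewer vibrations together than the one had. Over all 8,144 computed steps in which one molecule becomes two, whatever their class, none larger than 24 non-hydrogen atoms, the median of the corrections is -3.8 kcal/mol and four in five fall between -5.0 kcal/mol and -2.4 kcal/mol; for any such step of a class not counted here: take 3.8 kcal/mol off its electronic reaction energy; margin 1.4 kcal/mol. Set apart as this class, 110 counted steps show a median correction of -2.9 kcal/mol, with -3.0 kcal/mol to -2.7 kcal/mol for four in five; the step told here stands inside that range. To estimate the reaction energy with zero-point energy of a further step of this class, take 2.9 kcal/mol off its electronic reaction energy and allow 0.2 kcal/mol (how far that range reaches from its median); it is the correction's spread that the margin measures: how accurate the reaction energy is at this level is another matter. Worked on this step, the rule by the count of molecules gives -24.8 kcal/mol; computed: -23.9 kcal/mol; 0.9 kcal/mol apart, inside the count's margin of 1.4 kcal/mol. The class's rule on this step: -21.0 kcal/mol less 2.9 kcal/mol gives -23.9 kcal/mol, which is the computed value to the tenth; here the class's rule comes nearer. On the same geometries the more reliable ωB97M-V/def2-TZVP gives this step an electronic reaction energy of -32.3 kcal/mol.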